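Read the chain of `[H]/[N:8]=[C:3](\C)C[CH2:1][CH:5](O)[NH2:9]` from its two ends. At one end stands an imine: C3 is doubly bonded to N8 and bears a methyl group. At the other end C5 bears a hydroxyl group and the amino nitrogen N9, on which H9 sits. One unlabelled methylene group links C3 to C1, and C1 is bonded to C5.

What has to happen to reach `[H]/[N:9]=[CH:5]\O` and `C[C:3]1([NH2:8])C[CH2:1]1`? C1-C3 forms and closes a three-membered ring. N8-H9 forms, which turns the imine nitrogen into an amino group. C5-C1 breaks and sets the hydroxyl-bearing fragment free. N9-H9 breaks. C5-N9 rises to a double bond and C3-N8 drops to a single bond. The six reacting atoms form a ring at the transition state.

What would one expect from the structures alone? The forecaster reasoned that a full carbon-carbon bond is given up for one inside a small ring, so that the carbon fragment should profit poorly. It thought that bringing the saturated C1 within reach of C3 would be costly as well. The hydroxyl group and the methyl group were expected to help without making up for this. The forecaster concluded that the barrier should lie above those usual for pericyclic steps, and that the step should be uphill with a late transition state. The forecaster judged the passage of hydrogen between two nitrogens to be the easiest motion, and it reasoned that this passage would supply the push that weakens C5-C1. It therefore expected N9-H9 to change before C5-C1, and it expected a path in two stages over one transition state.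

Two conventions come next. For the energies, what follows is electronic energy at B3LYP-D3(BJ)/def2-SVP in the gas phase wherever nothing else is named, with each barrier counted from the minimum at the reactant end of the path. For the bonds, the bond orders are of Wiberg's kind, in the IAO basis.

Where do the four bonds stand on the way up? Look at the position of H9 between its two nitrogens and at the length of the bond that joins C1 to C5: 25% into the stretch of the path in which the bonds change, the electronic energy at B3LYP-D3(BJ)/def2-SVP in the gas phase stands at 38.0 kcal/mol above the minimum at the reactant end of the path; C1-C3 is 2.29 Å long (bond order 0.04), N8-H9 is 1.69 Å long (0.13), C5-C1 is 1.98 Å long (0.78), N9-H9 is 1.03 Å long (0.78).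

How high is the top? The calculation finds a barrier of 69.4 kcal/mol in electronic energy above the minimum at the reactant end of the path at B3LYP-D3(BJ)/def2-SVP in the gas phase. A single-point energy on the same geometry gives a barrier of 77.9 kcal/mol in electronic energy above the minimum at the reactant end of the path at ωB97M-V/def2-TZVP//B3LYP-D3(BJ)/def2-SVP in the gas phase. On the height, the blind forecast of 52.0 kcal/mol for the barrier in electronic energy above the minimum at the reactant end of the path at B3LYP-D3(BJ)/def2-SVP in the gas phase lies 17.4 kcal/mol under the calculated value.

Where on the path is that top? The transition state comes at 53% of the stretch of the path in which the bonds change. The blind forecast that the transition state would be late holds: judged by how far the bond changes have come, the transition state is late.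

In what sequence do the bonds change? For the hydrogen and the ring closure, along the path N8-H9 changes before C1-C3. The two bonds of H9 can be set side by side: along the path N9-H9 and N8-H9 change together. Regarding the hydrogen and the cleavage of the chain, the blind forecast that N9-H9 would change before C5-C1 along the path stays open: the calculation does not settle it. As to the course as a whole, the forecast that the path would run in two stages does not hold: along the path the bonds change in one stage.

What remains is the product end. There the things to look at are the new ring bond at C1 and the distance between the two fragments: 100% into the stretch of the path in which the bonds change, the electronic energy at B3LYP-D3(BJ)/def2-SVP in the gas phase stands at 46.5 kcal/mol above the minimum at the reactant end of the path; C1-C3 is 1.71 Å long (bond order 0.83), N8-H9 is 1.02 Å long (0.85), C5-C1 is 2.66 Å long (0.02), N9-H9 is 1.91 Å long (0.07).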